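The nitrile ylide `[CH2-:9][N+:8]#[C:2]CC` has an ethyl group on C2, and C2 is drawn triply bonded to N8. N8 carries a formal positive charge and has C9 as its other neighbour. C9 is a methylene end with a formal negative charge, so the two carbon ends of this chain differ in what sits on them: an ethyl group on C2, two hydrogens on C9. The partner `C[C:3]#[C:6]c1ccc(F)cc1` is an internal alkyne. C3 bears a methyl group, and C6 bears a phenyl ring with fluorine in the para position. Neither alkyne carbon carries a hydrogen. The labelled reaction is `CC[C:2]#[N+:8][CH2-:9].C[C:3]#[C:6]c1ccc(F)cc1>>CC[C:2]1=[N:8][CH2:9][C:3](C)=[C:6]1c1ccc(F)cc1`. The step drawn here, read from left to right, is a 1,3-dipolar cycloaddition of a nitrile ylide to an alkyne.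

Reading the labels across the arrow, two bonds form: C2-C6 joins the ethyl-bearing carbon to the aryl-bearing alkyne carbon, and C9-C3 joins the methylene end to the methyl-bearing alkyne carbon. C6-C3 and C2-N8 are each drawn triple on the left of the arrow and double on the right. The molecule on the right, `CC[C:2]1=[N:8][CH2:9][C:3](C)=[C:6]1c1ccc(F)cc1`, has a five-membered ring. Its ring atoms are C2, N8, C9, C3 and C6.

The energy scale and the measure of bonds need naming next. The level is B3LYP-D3(BJ)/def2-SVP in the gas phase and the energies are given in electronic energy, unless something else is named; a barrier is counted from the complex of the two partners. In the same way, charges are IAO charges and bond orders are Wiberg bond orders in the IAO basis. The path has a single stage. The atom pairs to watch along it are C2 with C6 and C9 with C3. 24% into the stretch of the path in which the bonds change, the electronic energy at B3LYP-D3(BJ)/def2-SVP in the gas phase stands at 13.3 kcal/mol above the complex of the two partners; C2-C6 is 2.49 Å long (bond order 0.14), C9-C3 is 2.53 Å long (0.18). Where does the transition state lie? The transition state comes at 27% of the stretch of the path in which the bonds change. How high is that saddle point above the complex of the two partners? The calculation finds a barrier in electronic energy above the complex of the two partners at B3LYP-D3(BJ)/def2-SVP in the gas phase that comes to 13.4 kcal/mol, and beside it stands a barrier in electronic energy above the complex of the two partners at ωB97M-V/def2-TZVP//B3LYP-D3(BJ)/def2-SVP in the gas phase that comes to 14.8 kcal/mol. How far have the bond changes come at that point? Judged by how far the bond changes have come at the transition state, 19% on average (under 40% early, over 60% late), the transition state is early; the per cent of the stretch says where it lies on the way, which is another measure.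

C2-C6 and C9-C3 are the bonds to read again. 100% into the stretch of the path in which the bonds change, the electronic energy at B3LYP-D3(BJ)/def2-SVP in the gas phase stands at 60.7 kcal/mol below the complex of the two partners; C2-C6 is 1.64 Å long (bond order 0.97), C9-C3 is 1.54 Å long (0.99). At 100% of that stretch the path is not yet at its end: the energy there lies 22.4 kcal/mol above the minimum at the product end of the path. The step has a -83.1 kcal/mol reaction energy in electronic energy between the minima at the two ends of the path at B3LYP-D3(BJ)/def2-SVP in the gas phase.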